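A: As drawn, the step is `CC(=O)OC[C@@]1(C)CC/[C:4](=[O+:9]/[O-:3])[CH2:8]C1>>CC(=O)OC[C@@]1(C)CC[C:4]([O:9][OH:3])=[CH:8]C1`. On the left, C4 is a ring carbon with a double bond to O9. O9 carries the positive charge and is bonded to O3, which carries the negative one. Next to C4 stands C8, a ring methylene carbon, and H8 is one of its two hydrogens.

B: The ring is six-membered. Its quaternary carbon holds a methyl group and a methylene arm that ends in an acetate ester. That carbon lies across the ring from C4, and one methylene group separates it from C8. C4 itself holds no hydrogen on either side of the arrow.

A: The step drawn here, read from left to right, is a 1,4-shift of a hydrogen from the syn alkyl group of a carbonyl oxide to its end oxygen.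

B: On the right, the former H8 is bonded to O3, O3 remains bonded to O9, and O9 remains bonded to C4. Both formal charges are gone. Between C8 and O3 on the left lie C4 and O9, so the drawn change stays within that chain and H8. The other ring methylene beside C4 keeps its hydrogens, and the ester group is drawn alike on both sides.

A: So H8-O3 forms and H8-C8 breaks. C8-C4 rises to a double bond. C4-O9 drops to a single bond.

B: Now the conventions.

A: The bond orders are of Wiberg's kind, in the IAO basis and the charges are IAO charges. Energies are given in electronic energy at B3LYP-D3(BJ)/def2-SVP in the gas phase and a barrier is counted from the minimum at the reactant end of the path, unless something else is named.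

B: Where do H8, C8 and O3 stand near the start of the stretch?

A: 4% into the stretch of the path in which the bonds change, the electronic energy at B3LYP-D3(BJ)/def2-SVP in the gas phase stands at 5.0 kcal/mol above the minimum at the reactant end of the path; H8-O3 is 1.88 Å long (bond order 0.07), H8-C8 is 1.12 Å long (0.84).

B: Where does the transition state lie?

A: The transition state lies at 35% of the stretch of the path in which the bonds change.

B: How far have the two bonds at H8 changed there?

A: The two forming and breaking bonds have made 42% of their change in bond order at the transition state, on average: by that measure (under 40% early, over 60% late) it is central; where it lies on the way, in per cent of the stretch, is another measure. Along the path the bonds change in one stage.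

B: How high is the barrier?

A: The climb comes out as a barrier of 14.8 kcal/mol at B3LYP-D3(BJ)/def2-SVP in the gas phase, in electronic energy, above the minimum at the reactant end of the path. Beside it stands a barrier of 14.8 kcal/mol at ωB97M-V/def2-TZVP//B3LYP-D3(BJ)/def2-SVP in the gas phase, in electronic energy, above the minimum at the reactant end of the path.

B: Past the saddle point, where do H8, O3 and C8 stand?

A: 73% into the stretch of the path in which the bonds change, the electronic energy at B3LYP-D3(BJ)/def2-SVP in the gas phase stands at 4.6 kcal/mol below the minimum at the reactant end of the path; H8-O3 is 0.99 Å long (bond order 0.76), H8-C8 is 1.82 Å long (0.08). The path goes on beyond the point at 73% of that stretch: the energy there is still 14.4 kcal/mol above the minimum at the product end of the path. The calculation gives a -19.0 kcal/mol reaction energy at B3LYP-D3(BJ)/def2-SVP in the gas phase, in electronic energy, between the minima at the two ends of the path.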